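Start with the reactant, `O=[C:9]1[CH2:6][C@:4](c2ccccc2)(c2cccnc2)[O:5]1`. C4 carries a phenyl ring and a pyridine ring joined through a carbon meta to its nitrogen, and it also holds O5 and the methylene carbon C6. C9 is the carbonyl carbon: it has its exocyclic oxygen and is bonded to C6 and O5. So this is a four-membered lactone, with C4, C6, C9 and O5 going round the ring. C6 is a plain methylene with two hydrogens. C4 is the one stereocentre as drawn.

The other side of the arrow is `O=[C:9]=[O:5]` plus `c1ccc([C:4](c2cccnc2)=[CH2:6])cc1`. Mapping the labels across: C9 and O5 end up in carbon dioxide, and the exocyclic oxygen is its other oxygen. C4 and C6 end up as the alkene, a methylene end on a carbon with both aryl rings, and the stereocentre is gone.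

So the ring comes apart into two fragments, and all four ring bonds change. C6-C9 breaks. C4-O5 breaks. These two share no atom. C6-C4 rises to a double bond, and O5-C9 rises to a double bond. Each ring atom therefore sits on two changing bonds. Two bonds break and no new connection appears, since the two that gain order are already there in the lactone. The exocyclic carbon-oxygen double bond stays as drawn and becomes one of the two double bonds of carbon dioxide. Neither aryl ring has a bond on the list of changes.

This is written as one step, with one saddle point between the lactone and the two fragments. How high is it?

Each number in a solvent rests on single points at the gas-phase geometries, in electronic energy at B3LYP-D3(BJ)/def2-SVP, and is set against the gas phase; the barrier is counted from the minimum at the reactant end of the path; up to 0.5 kcal/mol counts as about the same. The calculation finds a barrier of 27.5 kcal/mol in the gas phase. Acetonitrile lowers the barrier by 6.4 kcal/mol in the conductor-like model and lowers it by 5.3 kcal/mol in SMD. Toluene lowers the barrier by 3.2 kcal/mol in the conductor-like model and lowers it by 2.6 kcal/mol in SMD. Of the two solvents in the conductor-like model, acetonitrile gives the lower barrier, by 3.2 kcal/mol. Charges are IAO charges. The labelled atoms are C4, the ring carbon bearing both aryl rings, C6, the methylene carbon, C9, the carbonyl carbon, and O5, the ring oxygen, and at them C6-C9 and C4-O5 break and C6-C4 and O5-C9 rise to double bonds. The labelled atoms bear 0.23 e more charge, whatever its sign, at the transition state than at the reactant end of the path. Of every 100 steps computed alike whose labelled atoms bear over 0.10 e more charge, signs aside, at the transition state, acetonitrile in the conductor-like model lowers the barrier in 64, leaves it about the same in 20 and raises it in 16: this step is one of the 64 with the lower barrier; in SMD acetonitrile lowers this step's barrier. B3LYP-D3(BJ)/def2-SVP puts this step's gas-phase barrier too low: on the same geometries ωB97M-V/def2-TZVP gives 34.9 kcal/mol.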